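Both reactions join the same ylide to a terminal alkyne, and they differ in one chain on that alkyne. The reaction of the methoxycarbonyloxy member is drawn as `C/[N+:7]([CH2-:6])=[CH:1]/[C:5](C)=O.COC(=O)OC[C:2]#[CH:3]>>COC(=O)OC[C:2]1=[CH:3][C@@H:1]([C:5](C)=O)[N:7](C)[CH2:6]1`. In the ylide, C1 carries the acetyl group through C5, C6 is the methylene end, and N7 stands between them with its methyl group. In the alkyne, C3 is the terminal carbon and C2 bears the chain. Two bonds form, C1-C3 and C6-C2. The product `COC(=O)OC[C:2]1=[CH:3][C@@H:1]([C:5](C)=O)[N:7](C)[CH2:6]1` holds a five-membered ring. The change sits next to C2, a reacting atom: the methoxycarbonyloxy alkyne `[CH:3]#[C:2]COC(=O)OC` has one methylene between C2 and the carbonate oxygen, and the methoxymethyl alkyne `[CH:3]#[C:2]CCOC` has two methylenes between C2 and the ether oxygen.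

From the structures one would expect the filled orbital of the ylide to meet the empty orbital of the alkyne. The forecaster reasoned that anything lowering that empty orbital should lower the barrier. The forecaster reasoned that the carbonate oxygen would pull density out of the alkyne and make C2 a better acceptor for C6. The forecaster thought that the ether oxygen would be a weaker inductive acceptor. The forecaster expected the methoxycarbonyloxy member to have the lower barrier, and it also guessed a size for the gap.

Energies are given in electronic energy at ωB97M-V/def2-TZVP//B3LYP-D3(BJ)/def2-SVP in the gas phase and a barrier is counted from the separated molecules, unless something else is named. On the direction of the effect, the blind forecast that the methoxycarbonyloxy member would have the lower barrier holds: the barrier in electronic energy above the separated molecules at ωB97M-V/def2-TZVP//B3LYP-D3(BJ)/def2-SVP in the gas phase for the methoxycarbonyloxy member, 2.9 kcal/mol, is lower than that for the methoxymethyl member, 8.5 kcal/mol. The blind forecast of 1.2 kcal/mol for the gap by which the methoxycarbonyloxy member would lie below the other, both barriers taken in electronic energy above the separated molecules at ωB97M-V/def2-TZVP//B3LYP-D3(BJ)/def2-SVP in the gas phase, came out 4.4 kcal/mol too small. Set out as a difference between the two members, the barrier in electronic energy above the separated molecules at ωB97M-V/def2-TZVP//B3LYP-D3(BJ)/def2-SVP in the gas phase of the methoxycarbonyloxy member lies 5.6 kcal/mol below that of the methoxymethyl member.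

The transition state of each member comes next. The change stands beside C2. The bond to ask about next is C6-C2. C6-C2 at the transition state of the methoxymethyl member, 2.26 Å, is shorter than that bond at the transition state of the methoxycarbonyloxy member, 2.42 Å. The bond orders are of Wiberg's kind, in the IAO basis, at B3LYP-D3(BJ)/def2-SVP. On that scale, the share of its change in bond order that C6-C2 has made at the transition state of the methoxycarbonyloxy member, 23%, is smaller than that at the transition state of the methoxymethyl member, 29%.

The remaining new bond is C1-C3, at the terminal carbon of the alkyne. C1-C3 at the transition state of the methoxycarbonyloxy member, 2.40 Å, is shorter than that bond at the transition state of the methoxymethyl member, 2.50 Å, and the share of its change in bond order that C1-C3 has made at the transition state of the methoxymethyl member, 20%, and that at the transition state of the methoxycarbonyloxy member, 22%, are about the same.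

Each member can also be read by itself. C1-C3 at the transition state of the methoxymethyl member, 2.50 Å, is longer than C6-C2, 2.26 Å. C1-C3 at the transition state of the methoxycarbonyloxy member, 2.40 Å, and C6-C2, 2.42 Å, are about the same, and at the transition state of the methoxycarbonyloxy member, C6-C2 and C1-C3 are about equally far along. The transition state is early in both members.

The step ends at the ring product, and the reaction energy in electronic energy between the separate, relaxed molecules of the two sides at ωB97M-V/def2-TZVP//B3LYP-D3(BJ)/def2-SVP in the gas phase for the methoxycarbonyloxy member, -74.0 kcal/mol, is lower than that for the methoxymethyl member, -69.7 kcal/mol. Taken at the geometry's own level, the barrier in electronic energy above the separated molecules at B3LYP-D3(BJ)/def2-SVP in the gas phase for the methoxymethyl member, 4.1 kcal/mol, is higher than that for the methoxycarbonyloxy member, -1.2 kcal/mol.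

How does the C6-C2 distance at the transition state go with the barrier in this pair?

In this pair the lower barrier in electronic energy above the separated molecules at ωB97M-V/def2-TZVP//B3LYP-D3(BJ)/def2-SVP in the gas phase goes with the longer C6-C2 distance at the transition state.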